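How high is the barrier for this step, `CO[C:6]1=[N:9][C@@H:1](C[Si](C)(C)C)[CH2:2]1>>CO[C:6](/[N:9]=[CH:1]/C[Si](C)(C)C)=[CH2:2]`, and how far does that barrier differ from one calculation to the next?

Start with what sits on the ring. The reactant `CO[C:6]1=[N:9][C@@H:1](C[Si](C)(C)C)[CH2:2]1` is a four-membered ring made of C1, C2, C6 and N9. C6 carries a methoxy group and is joined to N9 by a double bond, the one double bond in the ring. Its other ring neighbour is C2, a methylene with two hydrogens and no other group. C1 closes the ring between C2 and N9. It carries one hydrogen and a trimethylsilylmethyl group, and it is the one stereocentre as drawn. The silicon therefore stands one carbon away from the ring, while the methoxy oxygen stands directly on it. The ring nitrogen N9 bears no group at all.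

Now read the product `[CH2:2]=[C:6](/[N:9]=[CH:1]/C[Si](C)(C)C)OC` along its chain. C2 is a terminal methylene, doubly bonded to C6. C6 still carries its methoxy group and is singly bonded to N9. N9 is doubly bonded to C1, and C1 carries one hydrogen and the trimethylsilylmethyl group. The chain of four atoms therefore has its two double bonds on either side of C6-N9, and its two ends, C1 and C2, were neighbours in the ring. Product and reactant contain the same atoms, so this is an isomerisation: one ring bond is lost and the ring becomes an open chain. The calculation treats this change as one step, with one saddle point between two minima.

Each number in a solvent rests on single points at the gas-phase geometries, in electronic energy at B3LYP-D3(BJ)/def2-SVP, and is set against the gas phase; the barrier is counted from the minimum at the reactant end of the path; up to 0.5 kcal/mol counts as about the same. The calculation finds a barrier of 30.9 kcal/mol in the gas phase for opening the ring. The conductor-like model lowers the barrier by 0.1 kcal/mol in acetonitrile and leaves it unchanged to the tenth of a kcal/mol in toluene: both count as about the same as in the gas phase. SMD raises the barrier by 0.7 kcal/mol in acetonitrile and raises it by 0.7 kcal/mol in toluene. The two continuum models part most for acetonitrile: SMD gives a barrier 0.8 kcal/mol higher than the conductor-like model. The methoxy group remains on C6 and the trimethylsilylmethyl group on C1 from reactant to product. Charges are IAO charges. The labelled atoms are the four ring atoms as drawn, C1, C2, C6 and N9: C1-C2 breaks, C2-C6 and N9-C1 each rise to a double bond, and C6-N9 drops to a single bond. The labelled atoms bear 0.15 e more charge, whatever its sign, at the transition state than at the reactant end of the path. In every 100 steps computed alike whose labelled atoms bear over 0.10 e more charge, signs aside, at the transition state, acetonitrile in the conductor-like model lowers the barrier in 64, raises it in 15 and leaves it about the same in 21: this step belongs to the 21 with about the same barrier; in SMD acetonitrile raises this step's barrier.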